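I begin with the drawing: `CC(=O)N(C)c1ccc[c:8]([O:6][C:5](C)=[S:2])c1>>CC(=O)N(C)c1ccc[c:8]([S:2][C:5](C)=[O:6])c1`. C8 is a ring carbon and carries O6. O6 is bonded to C5. C5 carries a methyl group and is drawn with a double bond to S2. In the meta position to C8, the ring bears a nitrogen with a methyl group and an acetyl group.

Now I compare the two sides. C8-S2 forms. C8-O6 breaks. O6-C5 rises to a double bond. C5-S2 drops to a single bond. C5 keeps its methyl group, O6 and S2. The ring keeps its amide group. So the ring carbon C8 changes partners, from O6 to S2.

The step drawn here, read from left to right, is a 1,3 shift of an aryl group from oxygen to sulfur in O-aryl thiono compounds.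

I have three questions. How high is the saddle point? From which starting point do I count it? How far does the number move when the geometries stay and the level changes?

One convention comes in here: energies are given in electronic energy at ωB97M-V/def2-TZVP//B3LYP-D3(BJ)/def2-SVP in the gas phase and a barrier is counted from the reactant at its lowest located minimum, unless something else is named.

The calculation finds a barrier of 43.1 kcal/mol at ωB97M-V/def2-TZVP//B3LYP-D3(BJ)/def2-SVP in the gas phase, in electronic energy, above the reactant at its lowest located minimum.

Now the starting point. This step begins from one molecule, with no second partner, so I have no separated pair to count from. The path has a minimum at its reactant end, and that is a starting point of its own. Counted from there, the saddle point lies at a barrier of 43.1 kcal/mol at ωB97M-V/def2-TZVP//B3LYP-D3(BJ)/def2-SVP in the gas phase, in electronic energy, above the minimum at the reactant end of the path.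

Next I hold the geometries and change the level. With the saddle point and the minima on both sides kept as optimised at B3LYP-D3(BJ)/def2-SVP, the barrier in electronic energy above the reactant at its lowest located minimum in the gas phase comes to 41.1 kcal/mol at B3LYP-D3(BJ)/def2-SVP, 40.6 kcal/mol at B3LYP-D3(BJ)/6-31G(d), 39.1 kcal/mol at B3LYP-D3(BJ)/def2-TZVP, 45.4 kcal/mol at ωB97X-D/def2-SVP and 43.1 kcal/mol at ωB97M-V/def2-TZVP.

I take the shifts one at a time. The functional stays for the next two, and the basis set changes.

Going from B3LYP-D3(BJ)/def2-SVP to B3LYP-D3(BJ)/6-31G(d)//B3LYP-D3(BJ)/def2-SVP, in electronic energy in the gas phase, moves the barrier, counted from the reactant at its lowest located minimum, by 0.5 kcal/mol: the two values count as about the same.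

Going from B3LYP-D3(BJ)/def2-SVP to B3LYP-D3(BJ)/def2-TZVP//B3LYP-D3(BJ)/def2-SVP, in electronic energy in the gas phase, lowers the barrier, counted from the reactant at its lowest located minimum, by 2.0 kcal/mol.

Now the basis set stays and the functional changes.

Going from B3LYP-D3(BJ)/def2-SVP to ωB97X-D/def2-SVP//B3LYP-D3(BJ)/def2-SVP, in electronic energy in the gas phase, raises the barrier, counted from the reactant at its lowest located minimum, by 4.3 kcal/mol.

That leaves the far end of the path, with S2 on the ring and O6 double-bonded to C5.

The step shows a reaction energy of -12.6 kcal/mol at B3LYP-D3(BJ)/def2-SVP in the gas phase, in electronic energy, between the minima at the two ends of the path.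

The step also shows a reaction energy of -13.1 kcal/mol at ωB97M-V/def2-TZVP//B3LYP-D3(BJ)/def2-SVP in the gas phase, in electronic energy, between the minima at the two ends of the path.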